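`O=[S:1]1(=O)[CH2:8][CH:6]=[CH:5][C@H:7]1c1ccc(Cl)cc1`

Which bonds change in this sulfur ring, and what margin do I keep on the barrier of a further reaction of this class?

Start with the groups as drawn: C7 carries a para-chlorophenyl ring and one hydrogen, C8 is a methylene carbon with two hydrogens, and both stand on S1, which holds two oxygens: `O=[S:1]1(=O)[CH2:8][CH:6]=[CH:5][C@H:7]1c1ccc(Cl)cc1>>O=[S:1]=O.Clc1ccc(/[CH:7]=[CH:5]/[CH:6]=[CH2:8])cc1`. The step drawn here, read from left to right, is a cheletropic loss of sulfur dioxide from a 3-sulfolene to a diene.

The reactant, `O=[S:1]1(=O)[CH2:8][CH:6]=[CH:5][C@H:7]1c1ccc(Cl)cc1`, has a sulfur-containing ring of five atoms. S1 is joined to C8, C8 to C6, C6 to C5, C5 to C7, and C7 back to S1. The one carbon-carbon double bond of that ring is C6-C5, and each of these two carbons bears one hydrogen. C7 is the stereocentre of the molecule, drawn with a defined configuration, and the chlorine stands para to it on the benzene ring. The two sulfur-oxygen bonds on S1 stay in place from left to right.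

Now the changes. Five bonds between the labelled atoms are involved, and no bond to hydrogen or to the benzene ring is among them. C8-S1 breaks. C7-S1 breaks. The ring is open, and S1 stands free with its two oxygens as sulfur dioxide, `O=S=O`. C8-C6 rises to a double bond, C5-C7 rises to a double bond, and C6-C5 drops to a single bond.

The organic product, `[CH2:8]=[CH:6]/[CH:5]=[CH:7]/c1ccc(Cl)cc1`, is a diene with its new double bonds at C8-C6 and C5-C7. C8 is now a methylene end, C7 bears its hydrogen and the para-chlorophenyl ring, and the stereocentre at C7 is gone.

Both barriers count from the reactant at its lowest located minimum, at B3LYP-D3(BJ)/def2-SVP, with geometries and harmonic frequencies of that level, as an ideal gas at 298.15 K and 1 atm; in this class one molecule passes through the saddle point. A Gibbs free energy of activation adds to the electronic barrier the changes in zero-point energy, thermal enthalpy and, times minus the temperature, entropy. 15.6 kcal/mol in electronic energy, 12.8 kcal/mol in free energy: a correction of -2.8 kcal/mol. The entropy term alone comes to -1.4 kcal/mol: a single molecule keeps its translation and nearly all its rotation on the way to the saddle point. 488 reactions counted for the class: a median correction of -2.6 kcal/mol, four in five between -3.3 kcal/mol and -1.8 kcal/mol; here it lies inside that range. What to try on a further reaction of the class: take off 2.6 kcal/mol, allow a margin of 0.8 kcal/mol; at least four cases in five stayed inside that. Here: 13.0 kcal/mol with the median correction, 12.8 kcal/mol by the calculation: 0.2 kcal/mol apart, inside the margin.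

How often such an estimate holds was counted on some computed cases of the class; for further cases it may hold less often.

On the same geometries the more reliable ωB97M-V/def2-TZVP gives this step an electronic barrier of 29.4 kcal/mol.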